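`N#C[CH2:9][C:7](O)(O)[C-:4]=[NH2+:3]`

Three atoms, C9, C7 and C4, make up the ring of reacting atoms at the saddle point. Which bonds change inside it can be read from the structures.

The reactant is `N#C[CH2:9][C:7](O)(O)[C-:4]=[NH2+:3]`. The methylene carbon C9, which carries the cyano group, is bonded to C7. C7 also holds two hydroxyl groups and is bonded to C4. C4 is drawn with a negative formal charge and a double bond to N3, whose formal charge is positive.

The product is `N#C[CH2:9][C:4]([NH2:3])=[C:7](O)O`. Here C9 is attached to C4. So C9-C4 forms and C9-C7 breaks: the cyanomethyl group moves from one carbon to its neighbour. Along the way C4-N3 drops to a single bond and C7-C4 rises to a double bond. Both formal charges are gone in the drawn product, N3 has become an amino group, and C7 keeps its two hydroxyl groups.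

Where do the geometries come from? The saddle point and the minima on both sides of it were optimised at B3LYP-D3(BJ)/def2-SVP in the gas phase. Every other level enters as a single point on those structures.

How high is the climb for this shift of a carbon group, and how does its height depend on the level that is asked? A convention comes before any energy: what follows is electronic energy at B3LYP-D3(BJ)/def2-SVP in the gas phase wherever nothing else is named, with each barrier counted from the minimum at the reactant end of the path.

Taking the geometry's own level at the head and then the others one by one, the barrier in electronic energy above the minimum at the reactant end of the path in the gas phase, always with the saddle point and the minima on both sides as optimised at B3LYP-D3(BJ)/def2-SVP, comes to 28.1 kcal/mol at B3LYP-D3(BJ)/def2-SVP, 29.6 kcal/mol at B3LYP/def2-SVP, 32.9 kcal/mol at M06-2X/def2-TZVP and 34.1 kcal/mol at ωB97M-V/def2-TZVP.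

What does the step give back once the saddle point is passed? At the geometry's own level the answer is a -41.0 kcal/mol reaction energy in electronic energy between the minima at the two ends of the path at B3LYP-D3(BJ)/def2-SVP in the gas phase. Leaving the dispersion term out gives a -41.5 kcal/mol reaction energy in electronic energy between the minima at the two ends of the path at B3LYP/def2-SVP//B3LYP-D3(BJ)/def2-SVP in the gas phase. The next level in the series yields a -38.1 kcal/mol reaction energy in electronic energy between the minima at the two ends of the path at M06-2X/def2-TZVP//B3LYP-D3(BJ)/def2-SVP in the gas phase. The remaining one arrives at a -36.3 kcal/mol reaction energy in electronic energy between the minima at the two ends of the path at ωB97M-V/def2-TZVP//B3LYP-D3(BJ)/def2-SVP in the gas phase.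

How does the barrier move against the geometry's own level? As for the dispersion term, at B3LYP-D3(BJ)/def2-SVP, in electronic energy, the D3(BJ) dispersion term lowers the barrier, counted from the minimum at the reactant end of the path, by 1.5 kcal/mol.

What of the two levels with the other basis set? For one of them, going from B3LYP-D3(BJ)/def2-SVP to M06-2X/def2-TZVP//B3LYP-D3(BJ)/def2-SVP, in electronic energy in the gas phase, raises the barrier, counted from the minimum at the reactant end of the path, by 4.9 kcal/mol.

For the other, going from B3LYP-D3(BJ)/def2-SVP to ωB97M-V/def2-TZVP//B3LYP-D3(BJ)/def2-SVP, in electronic energy in the gas phase, raises the barrier, counted from the minimum at the reactant end of the path, by 6.1 kcal/mol.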